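`CS[C@H]1S[C@@H](C(=O)c2ccc(Cl)cc2)[C@@H]2CCC[C:4](=[O:5])[C@H]12.[FeH2:9]<-1<-2(<-[C-]#[O+])<-[P:7](CC[NH:3]2CC[P:8]1(C(C)C)C(C)C)(C(C)C)C(C)C`

Two hydrides, H9a and H9b, sit next to the metal in this iron complex, and its partner is a ketone with a fused ring frame: `CS[C@H]1S[C@@H](C(=O)c2ccc(Cl)cc2)[C@@H]2CCC[C:4](=[O:5])[C@H]12.[FeH2:9]<-1<-2(<-[C-]#[O+])<-[P:7](CC[NH:3]2CC[P:8]1(C(C)C)C(C)C)(C(C)C)C(C)C>>CS[C@H]1S[C@@H](C(=O)c2ccc(Cl)cc2)[C@@H]2CCC[C@H:4]([O-:5])[C@H]12.[FeH+:9]<-1<-2(<-[C-]#[O+])<-[NH:3](CC[P:8]1(C(C)C)C(C)C)CC[P:7]2(C(C)C)C(C)C`

The step is the shift of a hydride from a pincer complex of iron to a carbonyl group, as far as the ion pair. The ligands of Fe9 at the start include carbon monoxide and an amine pincer with two diisopropylphosphino arms. Ethylene links join N3 to P7 and to P8, and N3 also carries H3. The carbonyl group C4-O5 belongs to a six-membered carbocycle fused to a five-membered sulfur ring, and that sulfur ring bears a methylthio group and a chlorobenzoyl group. As drawn, C4-H9a forms, and Fe9-H9a breaks. A neural network potential named OrbMol v2 provided both geometries and energies. At the start the two drawn molecules make up a single complex. The complex was treated as a singlet at all three points.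

The forecaster had the structures, the type of step, the method and a remark on the start, and no number. The forecaster reasoned that the second hydride, H9b, left Fe9-H9a weak and H9a strongly hydridic, and that the phosphine arms and the amine kept the metal rich in electrons despite the withdrawing carbon monoxide. It expected H3 to hydrogen bond to O5, to polarise the carbonyl group, to organise the complex in advance and to stabilise the growing negative charge. It also judged that an outer-sphere path, with no prior loss of a ligand, pointed to a modest barrier. Against this it weighed the substituted carbon beside C4, the isopropyl groups and the hydrogen-bonded start, and it raised its estimate a little. It reasoned that splitting charge in the gas phase was costly, but that the contact of the partners, the tight hold of H3 on O5, a possible lean of O5 towards the open site on iron and the new carbon-hydrogen bond all paid back much of that cost. It expected the ion pair to lie only slightly uphill. Finally it judged the step to be near thermoneutral, with a roughly central saddle point and C4-H9a still long, as the proton-assisted build-up of charge came late.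

The calculation places H9a between Fe9 and C4. At the transition state C4-H9a stands at 1.69 Å, and Fe9-H9a measures 1.67 Å at the transition state. For C4-H9a at the transition state the forecast was 1.55 Å, 0.14 Å too short, and on Fe9-H9a at the saddle point the forecaster named 1.70 Å, which is 0.03 Å too long. O5···H3 stands at 1.94 Å at the saddle point, and N3-H3 is 1.03 Å in the transition structure. O5-C4 comes to 1.25 Å at the transition state. Around the metal, Fe9-N3 measures 2.07 Å in the transition state, and Fe9-P7 reads 2.19 Å at the saddle. Fe9-P8 is 2.26 Å in the transition structure, and Fe9-H9b is 1.54 Å in the transition structure. No bond lengths are given for the start and the end, as too few were checked. After the step, C4 carries the former H9a and O5 has become an alkoxide, while the iron cation keeps H9b, carbon monoxide and the pincer. The drawing omits it, but at the end H9a is still held by Fe9 as well. At the end H3 is still on N3 and holds O5, and the two ions lie together as a pair. OrbMol v2 imitates ωB97M-V/def2-TZVPD, and a small network taught at this level on like steps corrected its electronic energies. Zero-point energy is missing from the electronic energies, and a hydrogen moves in this step. The measure is gas-phase electronic energy, from the starting form. Between the start and the saddle point lies a barrier of 14.4 kcal/mol. Only one starting arrangement and conformer of the partners was followed. For the barrier the forecast was 11.0 kcal/mol, 3.4 kcal/mol too low. Counted from the start, the final form is 7.8 kcal/mol higher. The final form faces a return barrier of 6.6 kcal/mol. On end minus start the forecaster gave 3.0 kcal/mol, which is 4.8 kcal/mol too low.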